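`C[C@:7]1([CH:3]=O)[CH:6]=[CH:4][CH:5]=[C:2]1c1ccoc1>>C[C:7]1=[C:2](c2ccoc2)[CH:5]=[CH:4][C@@H:6]1[CH:3]=O`

`C[C@@:7]1([CH:3]=O)[CH:6]=[CH:4][CH:5]=[C:2]1Cl>>C[C:7]1=[C:2](Cl)[CH:5]=[CH:4][C@H:6]1[CH:3]=O`

Taken from left to right as drawn, the one reaction is a [1,5]-sigmatropic shift of an acyl group around a cyclopentadiene ring and so is the other.

Same in both: one frame, a five-membered carbon ring that carries a methyl group and a formyl group, and the same atom labels apply to each. Left-hand side of each reaction: C7 is the ring carbon bearing the methyl group and the formyl carbon C3. Its ring neighbours are C6 and C2, and the two ring double bonds are C6-C4 and C5-C2. Right-hand side: C3 stands on C6, which also has a hydrogen, and C7 is now a double-bond carbon with the methyl group as its only substituent. Bond changes, for both members: C3-C6 forms and C3-C7 breaks. C7-C2 rises to a double bond and C4-C5 rises to a double bond. C6-C4 drops to a single bond and C5-C2 drops to a single bond. The one group that differs is on C2: the 3-furyl group in the 3-furyl member, a chlorine atom in the chloro member. Worth noting where that puts it. On the left-hand side C2 is next to C7, the carbon holding C3. On the right-hand side C2 is two ring bonds from C6, the carbon holding C3, with C7 between them.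

Which member has the lower, that is the more negative, reaction energy is said only for differences above 1.0 kcal/mol; the four reaction energies are electronic energies, computed at B3LYP-D3(BJ)/def2-SVP; for both members the reaction energy is taken between the reactant and the product, each at its lowest located minimum, right-hand side less left-hand side; the structures of reactants and products were optimised once, in the gas phase, and both media use them.

The 3-furyl member has a reaction energy of 1.4 kcal/mol in the gas phase, the chloro member one of -1.4 kcal/mol: a difference of 2.8 kcal/mol, and the chloro member lies lower.

The reaction energies in a conductor-like polarizable continuum model of toluene are 1.0 kcal/mol (the 3-furyl member) and -1.6 kcal/mol (the chloro member); the chloro member's reaction energy is the lower of the two, by 2.6 kcal/mol.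

The chloro member's reaction energy less the 3-furyl member's equals the energy of an exchange on paper, in which the chloro member's reaction runs forwards and the 3-furyl member's backwards.

The shifts from the gas phase to the conductor-like model of toluene are -0.4 kcal/mol (the 3-furyl member) and -0.2 kcal/mol (the chloro member); the difference reads -2.8 kcal/mol in the gas phase and -2.6 kcal/mol in the conductor-like model of toluene and so changes by 0.2 kcal/mol.

From 121 reactions of this class 126 pairs were formed and counted: signs aside, the median is 0.2 kcal/mol for a reaction energy's shift and 0.1 kcal/mol for a difference's change, and 0.3 kcal/mol bounds the change in eight pairs out of ten; a lower member is named in the gas phase in 60 pairs; in the conductor-like model of toluene that member stays lower in 56, gives way in none, and the call is too close in 4; that count includes this pair.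

If the pair is a new one of this class, no correction is applied: the difference in the gas phase is taken over in the conductor-like model of toluene, and eight times out of ten that misses by 0.3 kcal/mol or less; of the 60 ranked pairs the ranking survives in 56; for a single reaction energy the median shift is 0.2 kcal/mol, two times the difference's 0.1 kcal/mol or more; agreement between the two settings is counted; the accuracy of the continuum model is a separate matter.

Carried over unchanged, this pair's difference would be off by 0.2 kcal/mol, within the 0.3 kcal/mol allowed; in the gas phase as in the conductor-like model of toluene, the lower reaction energy belongs to the chloro member.

How often such an estimate holds was counted on some computed cases of the class; for further cases it may hold less often.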